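`[H]/N=[C:3](/N)[NH:6][N:8]=[C:5]=O`

As drawn, an imino group and an amino group sit on C3, and a carbonyl oxygen sits on C5, in the reaction `[H]/N=[C:3](/N)[NH:6][N:8]=[C:5]=O>>[H]/N=[C:3](/N)[N:8]1[C:5](=O)[NH:6]1`. By its class are meant the steps of two public data sets, computed anew, that share its pattern of bonds formed, broken and changed in order between the same elements. The reactant `[H]/N=[C:3](/N)[NH:6][N:8]=[C:5]=O` is an open chain; reactant and product are both neutral and share one formula, and no atom enters or leaves. C3 carries three nitrogens, namely the imino nitrogen, the amino nitrogen and N6. N6 bears one hydrogen and stands between C3 and N8. N8 bears no hydrogen; it is the nitrogen end of an isocyanate group, double-bonded to C5, and C5 is double-bonded to its oxygen. C5 has just two neighbours in the reactant, N8 and that oxygen. Four bonds change in the step. N6-C3 breaks. N6-C5 forms as a new bond, and C3-N8 forms as a second new bond. N8-C5 drops to a single bond. The nitrogen-nitrogen bond stands on both sides of the arrow, and the imino and amino groups stay on C3 with their hydrogens. At the saddle point the reacting atoms form a ring of four atoms. The product `[H]/N=[C:3](/N)[N:8]1[NH:6][C:5]1=O` holds a new three-membered ring of N6, N8 and C5. In it C5 is a carbonyl carbon, N6 keeps its one hydrogen, and N8 carries C3, which still has three nitrogen neighbours, with N8 in the place of N6. Gas phase, electronic energies, barriers from the minimum at the reactant end of the path; the geometries come from B3LYP-D3(BJ)/def2-SVP. -0.9 kcal/mol: by so much this step's barrier moves from M06-2X/def2-TZVP, 74.6 kcal/mol, to ωB97M-V/def2-TZVP, 73.7 kcal/mol. Eight of ten of the 101 steps of its class computed alike show a move between -1.9 kcal/mol and +0.4 kcal/mol, with a median of -0.8 kcal/mol: this step lies inside that span. In eight of ten or more of these steps the class's median, added to the barrier at M06-2X/def2-TZVP, gave the barrier at ωB97M-V/def2-TZVP to within 1.2 kcal/mol: on a next step of the class computed alike allow for that much. On this step itself 74.6 kcal/mol with the median added gives 73.8 kcal/mol, 0.1 kcal/mol from the 73.7 kcal/mol at ωB97M-V/def2-TZVP: within that allowance; without the median added the miss is 0.9 kcal/mol; this step is itself among the 101 steps counted.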